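Here is the step on the board: `CC[C:8]#[C:4][CH2:3][O:1][C:6](C)=[CH2:5]>>CC[C:8]([CH2:5][C:6](C)=[O:1])=[C:4]=[CH2:3]`. Let us read the groups around the reacting atoms. C8 carries an ethyl group and is triply bonded to C4. C4 is joined to the methylene carbon C3, which is bonded to the ether oxygen O1. On the other side of O1 stands C6, which carries a methyl group and a double bond to the methylene end C5.

Now we follow the bonds. C5-C8 forms and O1-C3 breaks. C6-O1 rises to a double bond, and C5-C6 drops to a single bond. C3-C4 rises to a double bond, and C4-C8 drops from a triple to a double bond. The reacting atoms make a ring of six at the transition state. As drawn, from left to right, this step is a propargyl Claisen-type [3,3]-sigmatropic rearrangement to an allene.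

What should the structures alone lead us to expect? The forecaster reasoned that the alkyne would have to bend in a compact cyclic transition state. The forecaster expected a barrier somewhat above that of the allyl analogue. The forecaster expected the step to run downhill, given formation of the ketone. The forecaster reasoned that a strong carbonyl double bond and a new carbon-carbon single bond would outweigh the lost carbon-oxygen single bond and alkyne.

Let us fix our ground before we write any energy: the setting, unless another is named: electronic energy, ωB97M-V/def2-TZVP//B3LYP-D3(BJ)/def2-SVP, the gas phase, with a barrier measured from the minimum at the reactant end of the path. The climb to the saddle point comes out as a barrier of 28.9 kcal/mol at ωB97M-V/def2-TZVP//B3LYP-D3(BJ)/def2-SVP in the gas phase, in electronic energy, above the minimum at the reactant end of the path. The blind forecast of 31.0 kcal/mol for the barrier in electronic energy above the minimum at the reactant end of the path at ωB97M-V/def2-TZVP//B3LYP-D3(BJ)/def2-SVP in the gas phase turned out 2.1 kcal/mol too high.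

Now we walk through the kinds of energy, one at a time. With the zero-point term in place, we write a barrier of 27.2 kcal/mol at ωB97M-V/def2-TZVP//B3LYP-D3(BJ)/def2-SVP in the gas phase, in electronic energy with zero-point energy, above the minimum at the reactant end of the path. Passing to enthalpy, we have a barrier of 26.9 kcal/mol at ωB97M-V/def2-TZVP//B3LYP-D3(BJ)/def2-SVP in the gas phase, in enthalpy, above the minimum at the reactant end of the path.

The free energy of activation is the difference in free energy between the saddle point and the reactant minimum, the quantity that enters the rate constant of transition state theory. For our step the board now carries a barrier of 29.4 kcal/mol at ωB97M-V/def2-TZVP//B3LYP-D3(BJ)/def2-SVP in the gas phase, in free energy (harmonic, 1 atm), above the minimum at the reactant end of the path. Over at the geometry level, we can check the same passage from electronic to free energy: at B3LYP-D3(BJ)/def2-SVP in the gas phase, free energy (harmonic, 1 atm) in place of electronic energy moves the barrier, counted from the minimum at the reactant end of the path, by 0.5 kcal/mol: the two values count as about the same. Treating the low modes after Grimme, we arrive at a barrier of 28.1 kcal/mol at ωB97M-V/def2-TZVP//B3LYP-D3(BJ)/def2-SVP in the gas phase, in free energy (low modes after Grimme, 1 atm), above the minimum at the reactant end of the path. Then we move the standard state, and the harmonic treatment gives a barrier of 29.4 kcal/mol at ωB97M-V/def2-TZVP//B3LYP-D3(BJ)/def2-SVP in the gas phase, in free energy (harmonic, 1 M), above the minimum at the reactant end of the path. The Grimme treatment in that standard state gives a barrier of 28.1 kcal/mol at ωB97M-V/def2-TZVP//B3LYP-D3(BJ)/def2-SVP in the gas phase, in free energy (low modes after Grimme, 1 M), above the minimum at the reactant end of the path.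

Where does the step lead? The optimisation yields a -24.5 kcal/mol reaction energy at B3LYP-D3(BJ)/def2-SVP in the gas phase, in electronic energy, between the minima at the two ends of the path. The single-point energies yield a -23.7 kcal/mol reaction energy at ωB97M-V/def2-TZVP//B3LYP-D3(BJ)/def2-SVP in the gas phase, in electronic energy, between the minima at the two ends of the path. The blind forecast of -20.0 kcal/mol for the reaction energy in electronic energy between the minima at the two ends of the path at ωB97M-V/def2-TZVP//B3LYP-D3(BJ)/def2-SVP in the gas phase turned out 3.7 kcal/mol too high.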